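`Cl[C:1]#[N+:7][O-:4].C/[CH:6]=[N:5]/C`

Let us stand at the board and put a finger on C1, the one position that varies. Five groups go there in turn: chloro, bromo, methyl, hydrogen and trifluoromethyl. Here is the chloro case as drawn: `Cl[C:1]#[N+:7][O-:4].C/[CH:6]=[N:5]/C>>C[C@@H:6]1[O:4][N:7]=[C:1](Cl)[N:5]1C`.

Everything away from that position stays the same from member to member. One reactant is always `C/[CH:6]=[N:5]/C`, with its double bond between N5 and C6, a methyl group on N5, and a methyl group and a hydrogen on C6. The other reactant is a chain of three atoms, C1, N7 and O4, with a triple bond between C1 and N7, a formal plus charge on N7 and a formal minus charge on O4.

Now we walk through what has to change. Each end of the chain meets one end of the double bond. Two bonds form: C1-N5 and O4-C6. N5-C6 drops to a single bond, and C1-N7 goes from the triple bond of the drawing to a double bond. The formal charges on N7 and O4 are gone in the product, `C[C@@H:6]1[O:4][N:7]=[C:1](Cl)[N:5]1C`, where C1, N7, O4, C6 and N5 make up a ring of five atoms. At the transition state of every member, the reacting atoms form a ring of five atoms as well.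

Where does the varied group sit in all this? It stands directly on C1, the carbon that takes up the new bond to N5, and in the product it stays on that carbon, between N5 and N7. O4, at the other end of the chain, lies beyond N7. One new bond, C1-N5, has the varied group on one of its own atoms; the other, O4-C6, has it on neither.

We can sort the five by the atom that C1 carries. The chloro and bromo members, `[O-][N+]#CCl` and `[O-][N+]#CBr`, have a halogen there. The methyl and trifluoromethyl members, `CC#[N+][O-]` and `[O-][N+]#CC(F)(F)F`, have a carbon there, and in the trifluoromethyl member that carbon bears three fluorine atoms. The hydrogen member, `C#[N+][O-]`, stands on its own.

Three questions go on the board. How high is the climb for each group? Does the energy of the whole reaction go along with it? And what do the two new bonds look like at each transition state?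

Before any energy reaches the board, we fix our terms: energies are given in electronic energy at ωB97M-V/def2-TZVP//B3LYP-D3(BJ)/def2-SVP in the gas phase, unless something else is named, and a barrier is counted from the separated molecules. Now the climb itself: in rising order of the barrier in electronic energy above the separated molecules at ωB97M-V/def2-TZVP//B3LYP-D3(BJ)/def2-SVP in the gas phase: the trifluoromethyl member, 7.0 kcal/mol, and the chloro member, 7.2 kcal/mol, about the same; the bromo member, 8.8 kcal/mol; the methyl member, 11.4 kcal/mol; the hydrogen member, 13.0 kcal/mol. For the series as a whole we write down a range of 6.0 kcal/mol between the lowest and the highest value of the barrier in electronic energy above the separated molecules at ωB97M-V/def2-TZVP//B3LYP-D3(BJ)/def2-SVP in the gas phase in the series.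

Beside these we put the energy of the whole reaction, group by group. On the board goes a reaction energy for the chloro member of -56.3 kcal/mol in electronic energy between the separate, relaxed molecules of the two sides at ωB97M-V/def2-TZVP//B3LYP-D3(BJ)/def2-SVP in the gas phase. Under it we write a reaction energy for the bromo member of -53.0 kcal/mol in electronic energy between the separate, relaxed molecules of the two sides at ωB97M-V/def2-TZVP//B3LYP-D3(BJ)/def2-SVP in the gas phase. Then comes a reaction energy for the methyl member of -46.1 kcal/mol in electronic energy between the separate, relaxed molecules of the two sides at ωB97M-V/def2-TZVP//B3LYP-D3(BJ)/def2-SVP in the gas phase. Then comes a reaction energy for the hydrogen member of -45.1 kcal/mol in electronic energy between the separate, relaxed molecules of the two sides at ωB97M-V/def2-TZVP//B3LYP-D3(BJ)/def2-SVP in the gas phase. We also write down a reaction energy for the trifluoromethyl member of -50.9 kcal/mol in electronic energy between the separate, relaxed molecules of the two sides at ωB97M-V/def2-TZVP//B3LYP-D3(BJ)/def2-SVP in the gas phase.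

Does the reaction energy go along with the barrier here?

Among the five members, in seven of the eight pairs that differ in both, the lower barrier in electronic energy above the separated molecules at ωB97M-V/def2-TZVP//B3LYP-D3(BJ)/def2-SVP in the gas phase goes with the lower reaction energy between the separate, relaxed molecules of the two sides, in the other one with the higher; in one further pair the barrier differs though the reaction energy does not.

We turn to the transition states and to the two new bonds. The optimised structures of the halogen-bearing pair have 2.06 Å for C1-N5 and 2.61 Å for O4-C6 at the transition state of the chloro member, and 2.05 Å for C1-N5 and 2.58 Å for O4-C6 at the transition state of the bromo member. For the pair with a carbon on C1, we read 2.02 Å for C1-N5 and 2.45 Å for O4-C6 at the transition state of the methyl member, and 1.93 Å for C1-N5 and 3.12 Å for O4-C6 at the transition state of the trifluoromethyl member. That leaves 2.00 Å for C1-N5 and 2.57 Å for O4-C6 at the transition state of the hydrogen member.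

Does the O4-C6 distance at the transition state go along with the barrier?

Among the five members, in six of the seven pairs that differ in both, the lower barrier in electronic energy above the separated molecules at ωB97M-V/def2-TZVP//B3LYP-D3(BJ)/def2-SVP in the gas phase goes with the longer O4-C6 distance at the transition state, in the other one with the shorter; in two further pairs the barrier differs though that distance does not.

Now the bond orders: the bond orders are of Wiberg's kind, in the IAO basis, at B3LYP-D3(BJ)/def2-SVP. They let us ask how the two new bonds stand at each transition state, one member at a time. We begin with the group that carries the three fluorine atoms: C1-N5 has made 33% of its change in bond order at the transition state of the trifluoromethyl member, and O4-C6 has made 6% of its change in bond order. Which of the two new bonds has come further in that member? At the transition state of the trifluoromethyl member, C1-N5 is further along than O4-C6.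

What do the other four give for the same two bonds? In the halogen-bearing pair, C1-N5 has made 26% of its change in bond order at the transition state of the chloro member, and O4-C6 has made 12% of its change in bond order. Its neighbour on the board gives a second pair of values: C1-N5 has made 27% of its change in bond order at the transition state of the bromo member, and O4-C6 has made 13% of its change in bond order. With a methyl group on C1, C1-N5 has made 30% of its change in bond order at the transition state of the methyl member, and O4-C6 has made 18% of its change in bond order. With a hydrogen on C1, C1-N5 has made 31% of its change in bond order at the transition state of the hydrogen member, and O4-C6 has made 14% of its change in bond order.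

One question remains: where do these saddle points lie on the way from the separated molecules to the ring? In the calculation, the transition state is early in all five members.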